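We begin with what the forecaster had in front of it: the drawn structures, the list of bonds that change, the level and the medium. It had no number from the calculation, and that is the spirit in which we should stand at the board. We write the reaction out first: `C[CH2:4]C.[H]/N=C/[N+:2]([C-:8]=C)=[CH2:5]>>[H]/N=C/[N:2]([C:8](=C)[CH:4](C)C)[CH3:5]`. Partner A is `[H]/N=C/[N+:2](=[CH2:5])[C-:8]=C`, which bears N2, C5 and C8, and partner B is `C[CH2:4]C`, which bears C4 and H4.

Let us read the drawing slowly. N2 carries a formal positive charge and is doubly bonded to the methylene carbon C5. C8 carries a formal negative charge, sits on N2 and is doubly bonded to a terminal methylene group. In partner B, C4 is the middle carbon of propane, and H4 is one of its hydrogens. Going across the arrow, C4-C8 forms, C5-H4 forms, C4-H4 breaks and C5-N2 drops to a single bond. The drawn product has lost both formal charges. C5 is now a methyl group on N2, and C8 bears the isopropyl group built around C4.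

The forecaster reasoned that C4-H4 would be a poor partner, strong and unpolarised, with no pi bond to assist its breaking. It also reasoned that the collapse of the charge-separated dipole would be strongly downhill, and that this would pull the barrier down. The forecaster weighed these two pulls against each other and guessed a single figure for the barrier. For the geometry, the forecaster pictured a C4-C8 contact that would still be long at the saddle point, with H4 about midway between C4 and C5. The forecaster argued that the exothermicity would nudge the structure toward the reactants, and that the strong bond being broken would keep the hydrogen transfer advanced. It concluded that the transition state would be central.

Now we turn to the calculation. Along the path the bonds change in one stage, and the saddle point has a single imaginary frequency of 1395i cm-1. Which bonds stretch in that mode? Of the stretching of the three forming and breaking bonds in the imaginary mode, C4-C8 makes up 0%, of the stretching of the three forming and breaking bonds in the imaginary mode, C5-H4 makes up 49%, and of the stretching of the three forming and breaking bonds in the imaginary mode, C4-H4 makes up 51%.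

Next we take the distances one bond at a time. The new carbon-carbon bond ends the path with C4-C8 measuring 1.52 Å at the product end of the path, and the optimised saddle point has C4-C8 measuring 2.46 Å at the transition state. The forecast of 2.25 Å for C4-C8 came out 0.21 Å too short. Turning to the carbon that receives the hydrogen, the two structures have C5-H4 measuring 1.10 Å at the product end of the path and C5-H4 measuring 1.44 Å at the transition state. The forecast of 1.45 Å for C5-H4 came out 0.01 Å too long, which counts as a hit. The third bond is the one that breaks, with C4-H4 measuring 1.10 Å at the reactant end of the path and then C4-H4 measuring 1.32 Å at the transition state.

For how far each bond has come we go to bond orders, where charges are IAO charges and bond orders are Wiberg bond orders in the IAO basis, at B3LYP-D3(BJ)/def2-SVP. The saddle point carries a C4-C8 bond order of 0.30 at the transition state, a C5-H4 bond order of 0.41 and a C4-H4 bond order of 0.52. Alongside these stands a C5-N2 bond order of 1.14. Set against the two ends of the path, C4-C8 has covered 30% of the way to its product bond order, C5-H4 has covered 43% of the way to its product bond order, and C4-H4 has covered 45% of the way to its product bond order. On average the three forming and breaking bonds stand at 39% of their change in bond order. The blind forecast that the transition state would be central does not hold: this is an early transition state.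

That leaves the energies, and we fix the convention on the board. Here the level is ωB97M-V/def2-TZVP//B3LYP-D3(BJ)/def2-SVP in the gas phase and the energies are given in electronic energy, unless something else is named; a barrier is counted from the complex of the two partners. The step as a whole comes with a reaction energy in electronic energy between the minima at the two ends of the path at ωB97M-V/def2-TZVP//B3LYP-D3(BJ)/def2-SVP in the gas phase that comes to -78.0 kcal/mol. What does it cost to bend the two partners into their saddle-point shapes, and what do they pay back? The 22.1 kcal/mol of electronic energy to distort partner A, the 22.7 kcal/mol of electronic energy to distort partner B and the electronic interaction energy of -22.8 kcal/mol between them add up to the barrier of 22.0 kcal/mol in electronic energy above the separated molecules at B3LYP-D3(BJ)/def2-SVP in the gas phase. The final entry on the board is a barrier in electronic energy above the complex of the two partners at ωB97M-V/def2-TZVP//B3LYP-D3(BJ)/def2-SVP in the gas phase that comes to 29.8 kcal/mol. The blind forecast of 26.0 kcal/mol for the barrier in electronic energy above the complex of the two partners at ωB97M-V/def2-TZVP//B3LYP-D3(BJ)/def2-SVP in the gas phase came out 3.8 kcal/mol too low.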